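I look at the drawing before anything else: `c1(-c2c(/[CH:1]=[N:8]\c3ccc(cc3)F)ccs2)ccccc1.C1[C@H]([N:2](CC1)/[CH:4]=[CH:3]\C)[C:7]([OH:11])=O>>c1c(c(sc1)-c1ccccc1)[C@@H:1]([NH:8]c1ccc(cc1)F)[C@H:3](C)/[CH:4]=[N+:2]1/CCC[C@H]1[C:7](=O)[O-:11]`. C1 is the imine carbon. It bears a thiophene ring, and that ring carries a phenyl ring on the neighbouring carbon. N8 bears a fluorophenyl ring. C3 bears a methyl group. C4 stands on N2, the ring nitrogen. The ring carbon beside N2 carries the carboxylic acid, with C7 as its carbonyl carbon, O11 as its hydroxyl oxygen and H11 as its acidic hydrogen.

Now I compare the two sides. C1-C3 forms. N8-H11 forms. H11-O11 breaks. C4-C3 drops to a single bond. N2-C4 turns into a double bond. N8-C1 falls to a single bond. The product carries a positive charge on N2 and a negative charge on O11. The step is an addition of a proline enamine to an imine.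

This step has one saddle point. Which number do I call its barrier? What changes when I swap the kind of energy? What changes when I move the zero?

I fix the frame now: barriers start from the separated molecules, in gas-phase electronic energy, where nothing else is named. OrbMol v2 (a neural network potential) produced both geometries and energies. The calculation yields a barrier that comes to 6.0 kcal/mol above the isolated molecules, in electronic energy. A single initial conformer underlies the barrier.

I take the kind of energy next and step from bare electronic energy to free energy. Free energy (298 K and 1 atm, low modes treated after Grimme) in place of electronic energy raises the barrier counted from the separate molecules by 18.6 kcal/mol. I write down a barrier that comes to 24.6 kcal/mol above the separate molecules, in free energy. The treatment of low modes after Grimme gives each vibration an entropy between that of a harmonic oscillator and that of a free rotor, closer to the rotor the softer the vibration, while zero-point energy and enthalpy stay harmonic.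

From where do I count? Two partners offer two zeros: the isolated molecules, or the pair once they have come together. For electronic energy I now note a barrier that comes to 21.2 kcal/mol above the complex of the two partners, in electronic energy. From the two partners' complex the electronic barrier is 15.2 kcal/mol higher than from the separated molecules. The free-energy counterpart is a barrier that comes to 24.1 kcal/mol above the partners' complex, in free energy.

Last, I turn to where the step leads. This step has a reaction energy that comes to 6.2 kcal/mol between the path's two minima (a count that starts at the reactant complex), in electronic energy. The potential was trained to match ωB97M-V in def2-TZVPD. A correction fitted to DFT on related steps lowered the energy of the saddle point by three tenths of a kcal/mol. Zero-point energy is missing from the electronic energies, and a hydrogen moves in this step.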